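In the reactant `C1C[C:9]1([C:5]#[CH:8])[CH2:4][CH3:2]` the quaternary ring carbon C9 of a cyclopropane carries two side groups. One is an ethyl group, made of the methylene carbon C4 and the methyl carbon C2, and H2 is one of the hydrogens on C2. The other is a terminal ethynyl group, with C5 attached to C9 and C8 at the open end bearing its own hydrogen. All reacting atoms are carbon or hydrogen. Counting round from H2 through C2, C4, C9 and C5 to C8 gives a ring of six atoms. The products are ethylene, `[CH2:2]=[CH2:4]`, and an allene whose end carbon is C9 of the retained three-membered ring, `[CH2:8]=[C:5]=[C:9]1CC1`. Three bonds change as drawn: C8-H2 forms, C2-H2 breaks, and C4-C9 breaks. In the drawn structures C2-C4 rises to a double bond, C9-C5 rises to a double bond, and the triple bond C5-C8 drops to a double bond.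

From the structures alone, the forecaster reasoned that nothing polar would help the fragmentation along. It reasoned that the hydrogen would have to leave an unactivated methyl group. The forecaster judged that the exchange of two sigma bonds for a pi bond and one new bond to hydrogen would cost energy, and it thought that keeping the cyclopropane intact would leave no large release to offset this. The barrier was therefore expected to be high. The forecaster inferred that a step costing energy should have a transition state close to the products. It expected the carbon-carbon cleavage to run ahead while the hydrogen would still be shared between its two carbons, and it expected all of this to pass through a single transition state.

Two conventions are needed for following the path. On energies, barriers are counted from the minimum at the reactant end of the path; unless something else is named they are given in electronic energy, in the gas phase, at B3LYP-D3(BJ)/def2-SVP. On bonding, the bond orders are of Wiberg's kind, in the IAO basis.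

The place to look near the reactant end is the gap between H2 and the alkyne terminus, beside the two bonds that are to break: at 1% of the stretch of the path in which the bonds change the electronic energy at B3LYP-D3(BJ)/def2-SVP in the gas phase is 23.9 kcal/mol above the minimum at the reactant end of the path, with C8-H2 at 1.91 Å (bond order 0.04), C2-H2 at 1.10 Å (0.91), C4-C9 at 1.66 Å (0.92). What the course between the ends looks like is put as follows: the blind forecast that the path would run in one stage holds: along the path the bonds change in one stage. On the sequence of the carbon-carbon cleavage and the hydrogen arrival, the forecast that C4-C9 would change before C8-H2 along the path stays open: the calculation does not settle it.

The next question is where the top of the path lies and how high it is. In the calculation the transition state comes at 52% of the stretch of the path in which the bonds change. On its character, the blind forecast that the transition state would be late holds: judged by how far the bond changes have come, the transition state is late. For the two bonds of the migrating hydrogen, at the transition state, C2-H2 and C8-H2 are about equally far along. For the climb the calculation gives a barrier of 60.1 kcal/mol in electronic energy above the minimum at the reactant end of the path at B3LYP-D3(BJ)/def2-SVP in the gas phase. On the same geometries the second level gives a barrier of 68.3 kcal/mol in electronic energy above the minimum at the reactant end of the path at ωB97M-V/def2-TZVP//B3LYP-D3(BJ)/def2-SVP in the gas phase. As to the height, the blind forecast of 57.0 kcal/mol for the barrier in electronic energy above the minimum at the reactant end of the path at B3LYP-D3(BJ)/def2-SVP in the gas phase came out 3.1 kcal/mol too low.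

What remains is the product end, where the points of interest are the separation of the ethylene carbons from the allene and the position of the former H2 on C8: at 97% of the stretch of the path in which the bonds change the electronic energy at B3LYP-D3(BJ)/def2-SVP in the gas phase is 45.7 kcal/mol above the minimum at the reactant end of the path, with C8-H2 at 1.10 Å (bond order 0.87), C2-H2 at 2.07 Å (0.04), C4-C9 at 2.49 Å (0.07).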